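What exactly changes when these two molecules react, atom by atom, and how high is the barrier?

Let us start with what sits on and next to the reacting atoms, in the reaction as drawn: `O=[C:8]=[CH2:2].C[Si](C)(C)[C:7](C)=[C:4]=O>>C[Si](C)(C)[C@:7]1(C)[C:8](=O)[CH2:2][C:4]1=O`. As drawn, from left to right, this step is a [2+2] cycloaddition of two ketenes to a cyclobutane-1,3-dione.

One molecule, `[CH2:2]=[C:8]=O`, is ketene itself: C2 carries two hydrogens and a double bond to C8, and C8 carries a double bond to oxygen. The other, `C[C:7](=[C:4]=O)[Si](C)(C)C`, is a substituted ketene: C7 carries a methyl group, a trimethylsilyl group bonded through its silicon, and a double bond to C4, and C4 carries a double bond to oxygen.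

Both molecules therefore have the same chain of carbon, carbon and oxygen joined by two double bonds. The middle carbon of that chain is C8 in one molecule and C4 in the other, and neither of these has a substituent besides its oxygen. The outer carbons are C2, with its hydrogens, and C7, with its two groups and no hydrogen.

Two new bonds link the molecules, and each joins an outer carbon of one molecule to the middle carbon of the other. C2-C4 forms between the methylene end of ketene and the middle carbon of its partner. C8-C7 forms between the middle carbon of ketene and the carbon with the silyl group. Meanwhile C2-C8 drops to a single bond, and C7-C4 drops to a single bond.

The product, `C[C:7]1([Si](C)(C)C)[C:8](=O)[CH2:2][C:4]1=O`, holds a new four-membered ring of C2, C4, C7 and C8, with a carbonyl group at C4 and at C8, and with the methyl and trimethylsilyl groups both on C7.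

In this class two molecules meet at the saddle point; level, geometries and harmonic frequencies: B3LYP-D3(BJ)/def2-SVP, gas phase; both barriers count from the separated molecules. Added here is the change in zero-point energy, the energy that a molecule's vibrations keep even at absolute zero. In electronic energy 24.7 kcal/mol, with zero-point energy 26.4 kcal/mol: this reaction's correction comes to +1.7 kcal/mol. 99 reactions counted for the class: a median correction of +1.2 kcal/mol, four in five between +0.7 kcal/mol and +1.7 kcal/mol. Among these reactions a correction of +1.2 kcal/mol brought the electronic barrier to the one with zero-point energy, within a margin of 0.5 kcal/mol, in at least four cases in five. This reaction's own sum, 25.9 kcal/mol, misses the computed 26.4 kcal/mol by 0.5 kcal/mol: inside the margin.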